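Which bonds change between which labelled atoms in `C[N+:1](=[CH2:5])[N-:2]C(=O)C(F)(F)F.c1coc(C[C:4]#[CH:3])n1>>C[N:1]1[CH2:5][CH:3]=[C:4](Cc2ncco2)[N:2]1C(=O)C(F)(F)F`, and what barrier does this step carry?

In `[CH2:5]=[N+:1](C)[N-:2]C(=O)C(F)(F)F`, N1 bears a methyl group and a formal positive charge and is double-bonded to the methylene carbon C5, while its neighbour N2 bears a formal negative charge and the trifluoroacetyl group. In `[CH:3]#[C:4]Cc1ncco1`, C3 is the alkyne end with one hydrogen, and C4, triple-bonded to it, carries a methylene link to the ring carbon that lies between oxygen and nitrogen in an oxazole ring. As drawn, from left to right, this step is a 1,3-dipolar cycloaddition of an azomethine imine to an alkyne.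

Two bonds form: C5-C3 joins the methylene carbon to the alkyne end that bears the hydrogen, and N2-C4 joins the acylated nitrogen to the alkyne carbon that bears the oxazole-linked methylene. In the same step, C5-N1 drops to a single bond, and C3-C4 goes from a triple to a double bond. New in `C[N:1]1[CH2:5][CH:3]=[C:4](Cc2ncco2)[N:2]1C(=O)C(F)(F)F` is a five-membered ring of N1, C5, C3, C4 and N2, in which C3 and C4 are the two alkene carbons and both nitrogens have lost their formal charges.

Both barriers are electronic energies in the gas phase, counted from the separated molecules, on geometries from B3LYP-D3(BJ)/def2-SVP. Between B3LYP/def2-SVP and B3LYP-D3(BJ)/def2-SVP this step's barrier moves by -10.2 kcal/mol: from 15.5 kcal/mol to 5.3 kcal/mol. Computed alike, 392 steps of its class show a median move of -8.6 kcal/mol; between -10.1 kcal/mol and -7.3 kcal/mol fall eight of ten moves: this step lies under the lower end of that span. Take the barrier at B3LYP/def2-SVP of a next step computed alike and add the median of its class; the barrier at B3LYP-D3(BJ)/def2-SVP should lie within 1.5 kcal/mol of that: no fewer than eight of ten counted steps lay within the allowance. Taken as it is, this step's barrier at B3LYP/def2-SVP misses the one at B3LYP-D3(BJ)/def2-SVP by 10.2 kcal/mol; the sum with the median, 6.9 kcal/mol, is 1.6 kcal/mol off, outside the allowance. The 392 steps counted include this step.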